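We begin at the reactant end of the path, with the two partners exactly as you see them drawn: `[CH2:1]=[N+:5]=[N-:2].COC(OC)[C:6]1=[CH:8]CCC1>>COC(OC)[C@:6]12CCC[C@H:8]1[N:2]=[N:5][CH2:1]2`.

As drawn, from left to right, this step is a 1,3-dipolar cycloaddition of a diazo compound to an alkene.

Take the left-hand partner on its own, `[CH2:1]=[N+:5]=[N-:2]`. You have a chain of three atoms: C1, a methylene end, is double-bonded to N5, and N5 is double-bonded to N2. And the formal charges? N5 carries the plus, N2 the minus.

Now the other partner, `COC(OC)[C:6]1=[CH:8]CCC1`. It is a ring of five carbon atoms. The double bond in that ring runs between C6 and C8. C8 carries one hydrogen. C6 carries the side group, a carbon with two methoxy groups and one hydrogen on it.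

Compare the two sides of the arrow and you can read off the changes yourself. Two bonds form, C1-C6 and N2-C8. C1-N5 drops to a single bond, and C6-C8 drops to a single bond as well. On the right, `COC(OC)[C@:6]12CCC[C@H:8]1[N:2]=[N:5][CH2:1]2`, N2 and N5 are drawn with a double bond between them, and the formal charges are gone. The new ring holds five atoms, C1, C6, C8, N2 and N5, and it shares an edge with the carbon ring.

Two conventions come next. Unless something else is named, an energy here is an electronic energy at B3LYP-D3(BJ)/def2-SVP in the gas phase and a barrier is counted from the complex of the two partners. By bond order is meant the Wiberg bond order in the IAO basis, by charge the IAO charge.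

Now fix your eye on the pairs that have to join, C1 with C6 and N2 with C8. Where do these four atoms stand on the climb? At 23% of the stretch of the path in which the bonds change, the electronic energy at B3LYP-D3(BJ)/def2-SVP in the gas phase is 16.5 kcal/mol above the complex of the two partners, with C1-C6 at 2.43 Å (bond order 0.17), N2-C8 at 2.41 Å (0.15).

So where does the transition state lie? The transition state lies at 38% of the stretch of the path in which the bonds change.

How high is the barrier? The calculation finds an 18.8 kcal/mol barrier in electronic energy above the complex of the two partners at B3LYP-D3(BJ)/def2-SVP in the gas phase. Beside it stands a 20.6 kcal/mol barrier in electronic energy above the complex of the two partners at ωB97M-V/def2-TZVP//B3LYP-D3(BJ)/def2-SVP in the gas phase.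

And how far have the bond changes come at that saddle point? Judged by how far the bond changes have come at the transition state, 32% on average (under 40% early, over 60% late), the transition state is early; the per cent of the stretch says where it lies on the way, which is another measure. The path has a single stage.

Now go back to C1-C6 and N2-C8, this time on the other side of the barrier. At 99% of the stretch of the path in which the bonds change, the electronic energy at B3LYP-D3(BJ)/def2-SVP in the gas phase is 21.5 kcal/mol below the complex of the two partners, with C1-C6 at 1.60 Å (bond order 0.94), N2-C8 at 1.65 Å (0.89). At 99% of that stretch the path is not yet at its end: the energy there lies 6.6 kcal/mol above the minimum at the product end of the path. The calculation gives a -28.1 kcal/mol reaction energy in electronic energy between the minima at the two ends of the path at B3LYP-D3(BJ)/def2-SVP in the gas phase. With the geometries unchanged, a better level, ωB97M-V/def2-TZVP, gives this step a reaction energy of -35.3 kcal/mol.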